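`O=C(C(F)(F)F)[C:1]1=[CH:3][C@H:5](c2ccccc2)[S:6](=O)(=O)[CH2:9]1>>O=C(C(F)(F)F)[C:1](/[CH:3]=[CH:5]/c1ccccc1)=[CH2:9].O=[S:6]=O`

`O=C[C:1]1=[CH:3][C@@H:5](c2ccccc2)[S:6](=O)(=O)[CH2:9]1>>O=C[C:1](/[CH:3]=[CH:5]/c1ccccc1)=[CH2:9].O=[S:6]=O`

One class holds both reactions shown: taken from left to right as drawn, either one is a cheletropic loss of sulfur dioxide from a 3-sulfolene to a diene.

Both the trifluoroacetyl member and the formyl member start from a single molecule with a five-membered ring of four carbon atoms and one sulfur atom, and both end as two separate molecules. In that ring S6 carries two oxygen atoms and is bonded to C5 and C9; C5 bears a phenyl group and one hydrogen, C9 is a methylene carbon, and C1 and C3 share the ring's double bond. On the right-hand side the ring is gone: one product is sulfur dioxide, which holds S6 and its two oxygen atoms, and the other is an open-chain diene. Two bonds break, C5-S6 and C9-S6, and no bond joins atoms that stand unbonded on the left-hand side. C5-C3 rises to a double bond, C1-C9 rises to a double bond, and C3-C1 drops to a single bond. C9 becomes the methylene end of the diene. The one group that is changed stands on C1: it is trifluoroacetyl in the trifluoroacetyl member and formyl in the formyl member. On the left-hand side C1 is a ring carbon of the double bond, next to C3 and C9, and C9 is bonded to S6. On the right-hand side the group stands on C1 again, now between the two double bonds of the diene. On both sides it therefore sits directly on an atom whose bonds change.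

At neither level is a structure relaxed again: reactants and products stand as optimised at B3LYP-D3(BJ)/def2-SVP; what is compared throughout is the electronic reaction energy in the gas phase; both reaction energies are defined alike: the difference between the separate, relaxed molecules of the two sides, with the left-hand side subtracted; a difference of 1.0 kcal/mol or less is too close to call; above that, the lower reaction energy is the more negative or less positive one.

At B3LYP-D3(BJ)/def2-SVP, 7.5 kcal/mol is computed as the reaction energy of the trifluoroacetyl member, 5.5 kcal/mol as that of the formyl member; the formyl member's reaction energy is the lower of the two, by 2.0 kcal/mol.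

At ωB97M-V/def2-TZVP the reaction energy of the trifluoroacetyl member is 17.1 kcal/mol and that of the formyl member 15.5 kcal/mol; the two differ by 1.6 kcal/mol, with the formyl member the lower.

Subtracting the trifluoroacetyl member's reaction energy from the formyl member's gives the energy of a formal exchange: the formyl member's reaction forwards, the trifluoroacetyl member's backwards.

Putting ωB97M-V/def2-TZVP in place of B3LYP-D3(BJ)/def2-SVP shifts the trifluoroacetyl member's reaction energy by +9.6 kcal/mol and the formyl member's by +10.0 kcal/mol: the difference goes from -2.0 kcal/mol to -1.6 kcal/mol, a change of 0.4 kcal/mol.

For 438 counted pairs from 294 reactions of the class, 0.7 kcal/mol is the median size of a difference's change, 9.0 kcal/mol that of a reaction energy's shift; in eight pairs out of ten the change is 1.4 kcal/mol or less; a lower member can be named at B3LYP-D3(BJ)/def2-SVP in 330 pairs: at ωB97M-V/def2-TZVP the same member is lower in 295, the other in none, and the call is too close in 35; the pairs counted for the class include this pair.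

If a pair is a new one of this class, take the difference as it stands at B3LYP-D3(BJ)/def2-SVP and use that value at ωB97M-V/def2-TZVP: eight pairs out of ten stay within 1.4 kcal/mol; in 295 of the 330 ranked pairs the lower member stays the same; for a single reaction energy the median shift is 9.0 kcal/mol: at least twice a difference's 0.7 kcal/mol; the accuracy of either level is not what these counts test.

For this pair the rule is off by 0.4 kcal/mol, a miss within the 1.4 kcal/mol that covers eight pairs in ten; at B3LYP-D3(BJ)/def2-SVP as at ωB97M-V/def2-TZVP, the lower reaction energy belongs to the formyl member.

How often such an estimate holds was counted on some computed cases of the class; for further cases it may hold less often.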